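`N#CC[C:2]#[N+:1][S-:4].C[C:3](c1ncco1)=[O:5]`

What does putting a cyanomethyl group on C2 in place of hydrogen do to this reaction?

Start with what stays the same. Both reactions use the ketone `C[C:3](=[O:5])c1ncco1`, whose carbonyl carbon C3 and oxygen O5 are the reacting atoms, and in both the other reactant carries the row of atoms C2, N1 and S4. The cyanomethyl member is drawn as `N#CC[C:2]#[N+:1][S-:4].C[C:3](c1ncco1)=[O:5]>>C[C@:3]1(c2ncco2)[S:4][N:1]=[C:2](CC#N)[O:5]1`, and the hydrogen member as `[CH:2]#[N+:1][S-:4].C[C:3](c1ncco1)=[O:5]>>C[C@:3]1(c2ncco2)[S:4][N:1]=[CH:2][O:5]1`. In each, C2-O5 forms, S4-C3 forms, N1-C2 drops from a triple to a double bond and O5-C3 drops to a single bond. The product `C[C@@]1(c2ncco2)OC(CC#N)=NS1` carries a new five-membered ring.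

The one change is the group on C2, and C2 is itself an atom that gains a bond. That leaves three questions open. What happens to the barrier? How far has each new bond come at the transition state? What does the charge on C2 look like there?

Take the energy question now. One convention comes with it: unless something else is named, barriers are counted from the separated molecules and given in electronic energy, in the gas phase, at ωB97M-V/def2-TZVP//B3LYP-D3(BJ)/def2-SVP. In the calculation, going from the hydrogen member to the cyanomethyl member lowers the barrier in electronic energy above the separated molecules at ωB97M-V/def2-TZVP//B3LYP-D3(BJ)/def2-SVP in the gas phase by 4.9 kcal/mol, from 7.1 kcal/mol to 2.2 kcal/mol.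

Now look at each transition state, one member at a time. For what follows, the bond orders are of Wiberg's kind, in the IAO basis and the charges are IAO charges, at B3LYP-D3(BJ)/def2-SVP. The group stands on C2. The bond to ask about is C2-O5, and beside it S4-C3. Has one of them come further? In the calculation, at the transition state of the cyanomethyl member, C2-O5 and S4-C3 are about equally far along. Turning to the other member, C2-O5 and S4-C3 are about equally far along at the transition state of the hydrogen member. As for the place on the path, the transition state is early in both members. Set side by side, the two members are about the same in the mean share of their change in bond order that the two forming bonds have made, the charge on S4, the charge on O5, the charge on C3 and the synchronicity, all at the transition state.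

What about the atom that carries the group? Here the optimised structures give this contrast: the charge on C2 at the transition state of the hydrogen member, 0.09 e, is more negative than that at the transition state of the cyanomethyl member, 0.24 e.

Where does the step end? For the two products, the reaction energy in electronic energy between the separate, relaxed molecules of the two sides at ωB97M-V/def2-TZVP//B3LYP-D3(BJ)/def2-SVP in the gas phase for the cyanomethyl member, -43.8 kcal/mol, is lower than that for the hydrogen member, -38.7 kcal/mol.

A final comparison comes from the method used for the geometries: the barrier in electronic energy above the separated molecules at B3LYP-D3(BJ)/def2-SVP in the gas phase for the cyanomethyl member, -2.0 kcal/mol, is lower than that for the hydrogen member, 3.0 kcal/mol.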